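Student: How do I judge, from the drawings alone, how high the barrier is when an acetyl group changes its place while a ring closes?

Here is the problem as it is set. The reaction is `C[C:1](=O)/[C:5]([O-])=[N:4]\[NH+:9]=[O:2]>>C[C:1](=O)[n:4]1[c:5](=O)[o:2][nH:9]1`, one molecule on each side. Wanted are the barrier and the position of the transition state between reactant and product. On the convention: what follows is electronic energy at B3LYP-D3/TZVP in the gas phase wherever nothing else is named, with each barrier counted from the reactant as the data set optimised it on its own. The RGD1 data set gives the energies, at B3LYP-D3/TZVP; ours, on the set's geometries, are the bond orders and charges, at B3LYP-D3(BJ)/def2-SVP; the set assigned the saddle point to this reaction with a trained classifier, and it reports no path followed from it at a DFT level. The data set lists this step in the opposite direction: the side told here as the reactant is the one that it lists as the product, and the barrier told here is counted from the data set's own energies of the saddle point and of that side.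

Begin with the drawings. In the reactant, `C[C:1](=O)/[C:5]([O-])=[N:4]\[NH+:9]=[O:2]`, the acetyl carbon C1 is bonded to C5. C5 carries an oxygen with a negative formal charge and is double-bonded to N4. N4 is bonded to N9, which carries a hydrogen and a positive formal charge and is double-bonded to O2. In the product, `C[C:1](=O)[n:4]1[nH:9][o:2][c:5]1=O`, the acetyl carbon sits on N4, and C5, N4, N9 and O2 all belong to one ring of four atoms whose carbon C5 bears a carbonyl oxygen. Setting the two drawings side by side gives the list of changes. C5-C1 breaks. N4-C1 forms. C5-O2 forms, which closes the ring. The formal charges of the reactant are absent in the product.

What kind of transition state does that suggest? The forecaster pictured the acetyl shift as a bridged arrangement, and it thought that C1 would sit between C5 and N4 with both distances stretched. The forecaster reasoned that the ring closure by O2 should happen in the same geometry. It thought that the bridging acyl carbon and the incoming oxygen would compete for the same carbon, so a step with three changing bonds should be costly even with a product that it expected to be the more stable side. The forecaster judged O2 a weak nucleophile and expected the carbon-oxygen contact to be long at the saddle point. It reasoned that nitrogen should be the better nucleophile toward the acetyl carbon, so the nitrogen-carbon contact should be slightly shorter than that.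

Now the geometry. The calculation gives C5-C1 at 1.95 Å and N4-C1 at 2.31 Å and C5-O2 at 1.61 Å at the transition state. On the acetyl carbon's new contact: the forecast of 1.95 Å for N4-C1 came out 0.36 Å too short. On the ring-closing contact: the forecast of 2.00 Å for C5-O2 came out 0.39 Å too long.

How far has each bond changed? A word on the measures: the charges are IAO charges and the bond orders are of Wiberg's kind, in the IAO basis, at B3LYP-D3(BJ)/def2-SVP on the data set's geometries. On the two forming bonds: the bond order of C5-O2 at the transition state, 0.63, is larger than that of N4-C1, 0.15. In shares of the whole change, C5-O2 has made 63% of its change in bond order at the transition state, and N4-C1 has made 14% of its change in bond order. For the breaking bond, C5-C1 has made 51% of its change in bond order. The acetyl carbon can be compared in its two contacts: at the transition state, C5-C1 is further along than N4-C1. Averaged, the three forming and breaking bonds have made 43% of their change in bond order on average at the transition state, and the saddle point is central.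

Then the energies. For the climb the calculation gives a barrier of 44.1 kcal/mol in electronic energy at B3LYP-D3/TZVP in the gas phase (above the reactant as the data set optimised it on its own). On this height: the blind forecast of 32.0 kcal/mol for the barrier in electronic energy at B3LYP-D3/TZVP in the gas phase (above the reactant as the data set optimised it on its own) came out 12.1 kcal/mol too low. Between the two sides the calculation gives a reaction energy in electronic energy at B3LYP-D3/TZVP in the gas phase (between the molecules of the two sides, each as the data set optimised it on its own) that comes to -10.9 kcal/mol. For the way back it gives a 55.0 kcal/mol reverse barrier in electronic energy at B3LYP-D3/TZVP in the gas phase (above the product as the data set optimised it on its own).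

Answer: a barrier of 44.1 kcal/mol in electronic energy at B3LYP-D3/TZVP in the gas phase (above the reactant as the data set optimised it on its own); a central transition state.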